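I start from the bonds in `C/[N:2]=[CH:4]/[N-:1][N+:9]#[C:8]c1ccccc1F>>C[n:2]1[cH:4][n:1][n:9][c:8]1-c1ccccc1F`: C8-N2 has to form, and no bond has to break. In the drawing of the reactant, C8-N9 is a triple bond, C4-N2 a double bond and N1-C4 a single bond. N1 carries the negative charge and N9 the positive one. The methyl group sits on N2 and the fluorophenyl group on C8. The product holds a five-membered ring of three nitrogens and two carbons, and it carries no formal charges.

As drawn, from left to right, this step is a ring closure of an N-imidoyl nitrile imine to a 4H-1,2,4-triazole.

So how high is the barrier of this step? I have one saddle point and several numbers for it. Which kind of energy am I quoting? How far does the number move from one kind to the next? How far does it move from one level to the next?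

Unless the sentence names something else, read every energy as electronic energy at ωB97M-V/def2-TZVP on geometries from B3LYP-D3(BJ)/def2-SVP in the gas phase and every barrier as measured from the reactant at its lowest located minimum.

I begin with the bare electronic energy, and the saddle point stands at a barrier of 5.1 kcal/mol at ωB97M-V/def2-TZVP//B3LYP-D3(BJ)/def2-SVP in the gas phase, in electronic energy, above the reactant at its lowest located minimum. Zero-point energy comes next, and I write down a barrier of 4.7 kcal/mol at ωB97M-V/def2-TZVP//B3LYP-D3(BJ)/def2-SVP in the gas phase, in electronic energy with zero-point energy, above the reactant at its lowest located minimum. The barrier, counted from the reactant at its lowest located minimum, moves by 0.4 kcal/mol when electronic energy with zero-point energy takes the place of electronic energy at B3LYP-D3(BJ)/def2-SVP in the gas phase: the two values count as about the same. Now enthalpy, where I note a barrier of 4.1 kcal/mol at ωB97M-V/def2-TZVP//B3LYP-D3(BJ)/def2-SVP in the gas phase, in enthalpy, above the reactant at its lowest located minimum.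

The free energy of activation is the Gibbs energy gap between the transition state and the reactant, the quantity that transition state theory places in the exponent of the rate constant. I take the harmonic treatment and write down a barrier of 5.7 kcal/mol at ωB97M-V/def2-TZVP//B3LYP-D3(BJ)/def2-SVP in the gas phase, in free energy (harmonic, 1 atm), above the reactant at its lowest located minimum. The barrier, counted from the reactant at its lowest located minimum, moves by 0.6 kcal/mol when free energy (harmonic, 1 atm) takes the place of electronic energy at B3LYP-D3(BJ)/def2-SVP in the gas phase: the two values count as about the same. Next I treat the low modes after Grimme and reach a barrier of 5.3 kcal/mol at ωB97M-V/def2-TZVP//B3LYP-D3(BJ)/def2-SVP in the gas phase, in free energy (low modes after Grimme, 1 atm), above the reactant at its lowest located minimum. The barrier, counted from the reactant at its lowest located minimum, moves by 0.2 kcal/mol when free energy (low modes after Grimme, 1 atm) takes the place of electronic energy at B3LYP-D3(BJ)/def2-SVP in the gas phase: the two values count as about the same.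

The standard state is my next change. With the harmonic treatment I find a barrier of 5.7 kcal/mol at ωB97M-V/def2-TZVP//B3LYP-D3(BJ)/def2-SVP in the gas phase, in free energy (harmonic, 1 M), above the reactant at its lowest located minimum. The barrier, counted from the reactant at its lowest located minimum, moves by 0.6 kcal/mol when free energy (harmonic, 1 M) takes the place of electronic energy at B3LYP-D3(BJ)/def2-SVP in the gas phase: the two values count as about the same. With the low modes after Grimme I find a barrier of 5.3 kcal/mol at ωB97M-V/def2-TZVP//B3LYP-D3(BJ)/def2-SVP in the gas phase, in free energy (low modes after Grimme, 1 M), above the reactant at its lowest located minimum. The barrier, counted from the reactant at its lowest located minimum, moves by 0.2 kcal/mol when free energy (low modes after Grimme, 1 M) takes the place of electronic energy at B3LYP-D3(BJ)/def2-SVP in the gas phase: the two values count as about the same.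

Now I hold the structures fixed and change the method behind the energy. Level after level on the same structures (the saddle point and the minima on both sides, from B3LYP-D3(BJ)/def2-SVP), the barrier in electronic energy above the reactant at its lowest located minimum in the gas phase reads 6.4 kcal/mol at B3LYP-D3(BJ)/def2-SVP, 6.9 kcal/mol at M06-2X/6-311+G(d,p), 6.3 kcal/mol at ωB97X-D/def2-SVP, 6.4 kcal/mol at ωB97X-D/def2-TZVP and 5.1 kcal/mol at ωB97M-V/def2-TZVP. I set these against the level of the geometries, one pair at a time. Set against B3LYP-D3(BJ)/def2-SVP, M06-2X/6-311+G(d,p)//B3LYP-D3(BJ)/def2-SVP moves the barrier, counted from the reactant at its lowest located minimum, by 0.5 kcal/mol: the two values count as about the same; both barriers are in electronic energy in the gas phase. The next pair is this: set against B3LYP-D3(BJ)/def2-SVP, ωB97X-D/def2-SVP//B3LYP-D3(BJ)/def2-SVP moves the barrier, counted from the reactant at its lowest located minimum, by 0.1 kcal/mol: the two values count as about the same; both barriers are in electronic energy in the gas phase. I close the comparison with one more pair: set against B3LYP-D3(BJ)/def2-SVP, ωB97X-D/def2-TZVP//B3LYP-D3(BJ)/def2-SVP moves the barrier, counted from the reactant at its lowest located minimum, by 0.0 kcal/mol: the two values count as about the same; both barriers are in electronic energy in the gas phase.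

That leaves the place where the step leads.

The step has a -49.8 kcal/mol reaction energy at B3LYP-D3(BJ)/def2-SVP in the gas phase, in electronic energy, between the minima at the two ends of the path.

The path shows a -59.3 kcal/mol reaction energy at ωB97M-V/def2-TZVP//B3LYP-D3(BJ)/def2-SVP in the gas phase, in electronic energy, between the minima at the two ends of the path.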